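`CC(C)C[C:1]1=[C:10](C)[CH2:4][CH:11]=[CH:5][CH2:6]1>>CC(C)C[c:1]1[c:10](C)[cH:4][cH:11][cH:5][cH:6]1.[H][H]`

`C[C:10]1=[C:1](c2ccc([N+](=O)[O-])cc2)[CH2:6][CH:5]=[CH:11][CH2:4]1>>C[c:10]1[c:1](-c2ccc([N+](=O)[O-])cc2)[cH:6][cH:5][cH:11][cH:4]1.[H][H]`

The two reactions drawn here belong to one class: read from left to right, each is a loss of dihydrogen from a cyclohexa-1,4-diene to an arene.

Same in both the isobutyl member and the 4-nitrophenyl member: the reactant is a six-membered carbon ring with two ring double bonds and two ring methylene units between them. Labels, then. C1 and C10 share one double bond, C5 and C11 share the other, and the methylene carbons are C4 and C6. C4 is bonded to C10 and C11; C6 is bonded to C1 and C5. C10 carries a methyl group in both members.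

The bond changes are also shared: H6-C6 breaks, C4-H4 breaks, and H6-H4 forms, joining two hydrogens that start on different ring carbons. In the same step, C6-C1, C6-C5, C10-C4 and C4-C11 gain double-bond character.

The one thing changed is the group on C1. In the isobutyl member it is a branched four-carbon chain, attached through its methylene carbon. In the 4-nitrophenyl member it is a benzene ring attached directly, with a nitro group para to the attachment point. C1 holds no hydrogen and is bonded directly to C6, the carbon that gives up H6, which places the changed group on an atom next to a reacting carbon. The nitro group stands several bonds away from the reacting atoms.

Each member gives dihydrogen and a benzene ring bearing the methyl group on C10 and the changed group on the adjacent C1. For the isobutyl member that product is a dialkylbenzene; for the 4-nitrophenyl member it is a biaryl, its two rings joined through C1.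

The barriers are given at B3LYP-D3(BJ)/def2-SVP, in the gas phase, all of them; which barrier is the lower is said only for gaps over 1.0 kcal/mol; no structure is optimised anew for the other kind of energy: geometries and harmonic frequencies are those of B3LYP-D3(BJ)/def2-SVP; the zero of both barriers is the reactant at its lowest located minimum; for the free energies every molecule counts as an ideal gas at 1 atm and 298.15 K.

The isobutyl member comes to a barrier of 45.3 kcal/mol in electronic energy, the 4-nitrophenyl member to one of 45.6 kcal/mol: 0.3 kcal/mol apart, and so too close to call.

In free energy one finds a barrier of 40.8 kcal/mol for the isobutyl member and of 42.1 kcal/mol for the 4-nitrophenyl member: the isobutyl member has the lower barrier, by 1.3 kcal/mol.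

Going from electronic energy to free energy, the barrier of the isobutyl member moves by -4.5 kcal/mol, that of the 4-nitrophenyl member by -3.5 kcal/mol: the gap (the 4-nitrophenyl member's barrier less the isobutyl member's) goes from +0.3 kcal/mol to +1.3 kcal/mol and so moves by 1.0 kcal/mol.

Among 107 counted pairs that 71 reactions of the class form, a barrier's move has a median size of 4.0 kcal/mol, a gap's move one of 0.2 kcal/mol, and eight of ten gaps move by no more than 0.7 kcal/mol; where the gap is called in electronic energy, in 45 pairs, the order holds in free energy in 43, turns in none and is too close to call in 2; the count takes in this pair too.

Turning to a further pair of the class, take the gap in electronic energy as the estimate of the gap in free energy, usually to within 0.7 kcal/mol; the barriers themselves move at least twice as far: 4.0 kcal/mol in the median against 0.2 kcal/mol; these numbers are on the change of the kind of energy alone, not on how true the harmonic treatment is.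

The gap of this pair moves by 1.0 kcal/mol, which lies beyond the 0.7 kcal/mol that covers eight cases of ten; and an order that cannot be called in electronic energy is called in free energy: the lower barrier is the isobutyl member's.

How often such an estimate holds was counted on some computed cases of the class; for further cases it may hold less often.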